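`C/C(N)=[C:4](O)/[C:1](=[CH:6]\C)[NH2:9]`

A: Start with the groups. C1 carries the amino group of N9 and is doubly bonded to C6, which bears a methyl group and a hydrogen. C4 is singly bonded to C1 and carries a hydroxyl group. Its double bond runs to a carbon that bears a methyl group and a second amino group.

B: Write the reaction out.

A: `C/C(N)=[C:4](O)/[C:1](=[CH:6]\C)[NH2:9]>>C/C(N)=[C:4](\O)[CH:6](C)[C-:1]=[NH2+:9]`

B: What changes between the two sides?

A: C4 leaves C1 and attaches to C6. So C4-C6 forms, C4-C1 breaks, C1-C6 drops to a single bond and C1-N9 gains double-bond character. C6 ends up bonded to C4, C1, its methyl group and its hydrogen. C1 keeps two bonds, to C6 and N9, and is drawn with a negative charge, while N9 is drawn with a positive one.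

B: What would one expect from these structures?

A: The forecaster pictured C4 bridging C1 and C6 in a three-centre arrangement. The forecaster reasoned that a carbon-carbon pi bond would be traded for a divalent carbon at C1, so the step should be steep. It expected a late transition state resembling that divalent product. The forecaster argued that C4-C1 and C4-C6 would change together in such a bridge. It expected a single stage with no intermediate on the way. The forecaster judged that the amine on C1 would cap the cost of the climb.

B: Then fix the conventions.

A: Barriers are counted from the minimum at the reactant end of the path; unless something else is named they are given in electronic energy, in the gas phase, at B3LYP-D3(BJ)/def2-SVP. Bond orders are Wiberg bond orders in the IAO basis.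

B: Where do C4-C6 and C4-C1 stand on the way up?

A: At 25% of the stretch of the path in which the bonds change the electronic energy at B3LYP-D3(BJ)/def2-SVP in the gas phase is 60.8 kcal/mol above the minimum at the reactant end of the path, with C4-C6 at 1.92 Å (bond order 0.40), C4-C1 at 1.56 Å (0.84).

B: Where does the transition state lie?

A: The transition state lies at 27% of the stretch of the path in which the bonds change. The blind forecast that the transition state would be late does not hold: judged by how far the bond changes have come, the transition state is early.

B: How high is the saddle point?

A: The saddle point carries a barrier of 61.2 kcal/mol in electronic energy above the minimum at the reactant end of the path at B3LYP-D3(BJ)/def2-SVP in the gas phase. Beside it stands a barrier of 62.2 kcal/mol in electronic energy above the minimum at the reactant end of the path at ωB97M-V/def2-TZVP//B3LYP-D3(BJ)/def2-SVP in the gas phase. The blind forecast of 50.0 kcal/mol for the barrier in electronic energy above the minimum at the reactant end of the path at B3LYP-D3(BJ)/def2-SVP in the gas phase came out 11.2 kcal/mol too low.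

B: Do C4-C6 and C4-C1 change together or one after the other?

A: The blind forecast that the two bonds would change together along the path does not hold: along the path C4-C1 lags behind C4-C6. At the transition state, C4-C6 is further along than C4-C1. Along the stretch, C4-C6 is half changed at 28% of the stretch of the path in which the bonds change, and C4-C1 is half changed at 52% of that stretch.

B: And the shape of the whole path?

A: The blind forecast that the path would run in one stage does not hold: the path runs in two stages through a single transition state, with no minimum between them.

B: Where do C4-C6 and C4-C1 stand at the close of the stretch?

A: At 100% of the stretch of the path in which the bonds change the electronic energy at B3LYP-D3(BJ)/def2-SVP in the gas phase is 42.5 kcal/mol above the minimum at the reactant end of the path, with C4-C6 at 1.53 Å (bond order 0.94), C4-C1 at 2.27 Å (0.10). The point at 100% of that stretch is not the path's end: its energy stands 4.0 kcal/mol above the minimum at the product end of the path. The calculation gives a 38.5 kcal/mol reaction energy in electronic energy between the minima at the two ends of the path at B3LYP-D3(BJ)/def2-SVP in the gas phase.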